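Bonds to make and break, read off `[CH:9]#[N+:8][CH2-:4].CS(=O)(=O)/[N:1]=[CH:3]/C>>CS(=O)(=O)[N:1]1[CH2:4][N:8]=[CH:9][C@H:3]1C`: C9-C3 and C4-N1 form, C3-N1 drops to a single bond, and no link between two atoms is lost outright. As drawn, from left to right, this step is a 1,3-dipolar cycloaddition of a nitrile ylide to an imine.

The ylide, `[CH:9]#[N+:8][CH2-:4]`, is an open chain of three heavy atoms: C9 carries one hydrogen and a triple bond to N8, N8 carries the formal plus charge, and C4 is a methylene end with the formal minus charge. The imine partner, `CS(=O)(=O)/[N:1]=[CH:3]/C`, has a methyl group and one hydrogen on C3 and a methanesulfonyl group on N1, whose sulfur bears two oxygens and a methyl group of its own.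

The product, `CS(=O)(=O)[N:1]1[CH2:4][N:8]=[CH:9][C@H:3]1C`, is a neutral five-membered ring of three carbons and two nitrogens. Every atom of both partners ends up in this one molecule, and no second product is drawn. N8 and C9 share a double bond there, where the ylide has a triple bond, and N8 and C4 carry no formal charge. C4 is now a ring methylene between N1 and N8. N1 now has three neighbours: the sulfur, C3 and C4. C9 has N8, C3 and one hydrogen as neighbours. C3 is now a stereocentre, bearing hydrogen, methyl, N1 and C9, and it is drawn as one enantiomer.

The geometries come from B3LYP-D3(BJ)/def2-SVP and stay the same at both levels; the comparison is of electronic energies in the gas phase; a reaction energy is the difference between the separate, relaxed molecules of the two sides. This step's reaction energy is -64.6 kcal/mol at B3LYP-D3(BJ)/def2-SVP and -68.4 kcal/mol at ωB97M-V/def2-TZVP, a shift of -3.8 kcal/mol. Over 45 counted steps of this class, the shift has its median at -4.8 kcal/mol; -5.6 kcal/mol to -3.9 kcal/mol holds eight of ten; this step is among those counted and lies over that span. For a further step in this class, take 4.8 kcal/mol off the value at B3LYP-D3(BJ)/def2-SVP, and the result estimates its reaction energy at ωB97M-V/def2-TZVP, allowing 0.9 kcal/mol, as far as that span reaches from the median; that margin is on the change of level alone. On this step: -64.6 kcal/mol less 4.8 kcal/mol gives -69.4 kcal/mol; at ωB97M-V/def2-TZVP the calculation gives -68.4 kcal/mol; 1.0 kcal/mol apart, outside the margin.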